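In the nitrile oxide `[O-:7][N+:4]#[C:6]c1ccc(Cl)cc1` the carbon C6 carries a para-chlorophenyl ring and is joined by a triple bond to N4, which bears the oxygen O7; as drawn, N4 has a formal positive charge and O7 a formal negative one. In the alkene `[CH2:5]=[CH:2]c1cccnc1` the double bond runs between C2, which bears a pyridine ring, and C5, a methylene end. The nitrile oxide thus offers two termini, C6 and O7, and the alkene offers two, C2 and C5, so the four atoms can pair up in two ways.

On the substituted carbon at oxygen path, C6-C5 forms and O7-C2 forms. The product is `Clc1ccc([C:6]2=[N:4][O:7][C@@H:2](c3cccnc3)[CH2:5]2)cc1`, with the pyridine ring on the ring atom bonded to O7. On the substituted carbon at carbon path, C6-C2 forms and O7-C5 forms. The product is `Clc1ccc([C:6]2=[N:4][O:7][CH2:5][C@H:2]2c2cccnc2)cc1`, with the pyridine ring on the ring atom bonded to C6. Written with labels, the two paths are `Clc1ccc([C:6]#[N+:4][O-:7])cc1.c1cncc([CH:2]=[CH2:5])c1>>Clc1ccc([C:6]2=[N:4][O:7][C@@H:2](c3cccnc3)[CH2:5]2)cc1` and `Clc1ccc([C:6]#[N+:4][O-:7])cc1.c1cncc([CH:2]=[CH2:5])c1>>Clc1ccc([C:6]2=[N:4][O:7][CH2:5][C@H:2]2c2cccnc2)cc1`. Each path also has C5-C2 drop to a single bond and C6-N4 drop to a double bond, and each product is an isoxazoline, a ring of five atoms. At the transition state of each path the reacting atoms form a ring of five atoms.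

The forecaster reasoned that the alkene's highest occupied orbital should have its larger coefficient on C5. The forecaster thought that the lowest unoccupied orbital of the nitrile oxide should be largest on C6. It reasoned that matching large to large would bond C6 to C5 and O7 to C2. The forecaster argued that joining C6 to C2 would place the chlorophenyl and pyridyl rings on adjacent centres, and that bonding C6 to C5 would keep the two rings apart. The forecaster judged that both arguments pointed the same way. The forecaster expected that the substituted carbon at oxygen path would have the lower barrier.

Unless something else is named, an energy here is an electronic energy at ωB97M-V/def2-TZVP on geometries from B3LYP-D3(BJ)/def2-SVP in the gas phase, and a barrier is counted from the separated molecules. For the two barriers, the blind forecast that the substituted carbon at oxygen path would have the lower barrier does not hold: the barrier in electronic energy above the separated molecules at ωB97M-V/def2-TZVP//B3LYP-D3(BJ)/def2-SVP in the gas phase on the substituted carbon at oxygen path, 12.1 kcal/mol, and that on the substituted carbon at carbon path, 11.4 kcal/mol, are about the same. On the size of the gap, the barrier in electronic energy above the separated molecules at ωB97M-V/def2-TZVP//B3LYP-D3(BJ)/def2-SVP in the gas phase of the substituted carbon at carbon path and that of the substituted carbon at oxygen path lie 0.7 kcal/mol apart, which counts as about the same. The substituted carbon at carbon path and the substituted carbon at oxygen path lie too close to name a winner. At the product side of the fork, the reaction energy in electronic energy between the separate, relaxed molecules of the two sides at ωB97M-V/def2-TZVP//B3LYP-D3(BJ)/def2-SVP in the gas phase on the substituted carbon at oxygen path, -49.8 kcal/mol, and that on the substituted carbon at carbon path, -48.8 kcal/mol, are about the same.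

The next question is how far each forming bond has come at the two transition states. The bond orders are of Wiberg's kind, in the IAO basis, at B3LYP-D3(BJ)/def2-SVP. The transition state is early in both paths. C6-C5 has made 31% of its change in bond order at the transition state of the substituted carbon at oxygen path, and O7-C2 has made 18% of its change in bond order. The same question goes to the other path: C6-C2 has made 30% of its change in bond order at the transition state of the substituted carbon at carbon path, and O7-C5 has made 32% of its change in bond order. At the transition state of the substituted carbon at carbon path, O7-C5 and C6-C2 are about equally far along. Setting the two paths side by side, the mean share of their change in bond order that the two forming bonds have made at the transition state of the substituted carbon at oxygen path, 24%, is smaller than that at the transition state of the substituted carbon at carbon path, 31%. The synchronicity of the forming bonds comes next: the synchronicity at the transition state of the substituted carbon at oxygen path, 0.74, is smaller than that at the transition state of the substituted carbon at carbon path, 0.97. Last comes the pair of barriers from the method of the geometries: the barrier in electronic energy above the separated molecules at B3LYP-D3(BJ)/def2-SVP in the gas phase on the substituted carbon at oxygen path, 6.9 kcal/mol, is lower than that on the substituted carbon at carbon path, 8.0 kcal/mol.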